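Question: for the endo cycloaddition `C1[CH:1]=[CH:2][CH:4]=[CH:8]1.CO/[CH:3]=[CH:7]/C#N>>CO[C@H:3]1[C@H:1]2C[C@H:8]([CH:4]=[CH:2]2)[C@@H:7]1C#N`, what does "the barrier" mean, and which numbers may be quoted for it?

The bonds change within a ring of six reacting atoms: C1, C2, C4 and C8 of the cyclic diene `[CH:2]1=[CH:1]C[CH:8]=[CH:4]1`, and C3 and C7 of the alkene `CO/[CH:3]=[CH:7]/C#N`. C3 bears the methoxy group and C7 bears the cyano group. As drawn, C1-C3 forms and C8-C7 forms. C1-C2 drops to a single bond, and C4-C8 drops to a single bond. C2-C4 rises to a double bond. C3-C7 drops to a single bond. The product `CO[C@@H:3]1[C@@H:7](C#N)[C@H:8]2[CH:4]=[CH:2][C@@H:1]1C2` is a bicyclic molecule in which the methylene group of the diene bridges C1 and C8.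

All of this passes through one saddle point. How high does it lie? Does one saddle point have one barrier, or does the value depend on how the energy is evaluated? A height can be quoted only once a convention is fixed: unless something else is named, an energy here is an electronic energy at ωB97M-V/def2-TZVP on geometries from B3LYP-D3(BJ)/def2-SVP in the gas phase, and a barrier is counted from the separated molecules.

Under that convention the calculation finds a barrier in electronic energy above the separated molecules at ωB97M-V/def2-TZVP//B3LYP-D3(BJ)/def2-SVP in the gas phase that comes to 21.1 kcal/mol.

What do the same structures give when the energy is evaluated in other ways? Side by side, on the geometries optimised at B3LYP-D3(BJ)/def2-SVP, the saddle point's and those of the minima on both sides, the barrier in electronic energy above the separated molecules in the gas phase comes to 16.2 kcal/mol at B3LYP-D3(BJ)/def2-SVP, 19.9 kcal/mol at B3LYP-D3(BJ)/def2-TZVP, 21.1 kcal/mol at M06-2X/def2-TZVP and 21.1 kcal/mol at ωB97M-V/def2-TZVP.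

Each of these values is a correct statement about the same saddle point, provided its description travels with it. How large is each shift against the method that supplied the geometries? Keeping the functional and changing the basis comes first: set against B3LYP-D3(BJ)/def2-SVP, B3LYP-D3(BJ)/def2-TZVP//B3LYP-D3(BJ)/def2-SVP raises the barrier, counted from the separated molecules, by 3.7 kcal/mol, both in electronic energy in the gas phase. Changing the functional as well, set against B3LYP-D3(BJ)/def2-SVP, M06-2X/def2-TZVP//B3LYP-D3(BJ)/def2-SVP raises the barrier, counted from the separated molecules, by 5.0 kcal/mol, both in electronic energy in the gas phase.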